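Question: how high is the barrier for the addition of `N[NH:7][CH:8]=O` across the double bond of `[CH2:5]=[C:4](C)C`, and how does the number depend on the level at which it is evaluated?

Answer: At the saddle point the reacting atoms C4, C5, N7 and C8 form a ring of four atoms. The drawn structures show what happens in that ring. In `N[NH:7][CH:8]=O` the nitrogen N7 carries the formyl carbon C8, and in `C[C:4](C)=[CH2:5]` the carbon C4 bears two methyl groups and is doubly bonded to the methylene end C5. In the product `C[C:4](C)([CH:8]=O)[CH2:5][NH:7]N` the formyl group sits on C4 and the hydrazine nitrogen on C5. Thus C4-C8 forms, C5-N7 forms and N7-C8 breaks, all in the same step, while C4-C5 drops to a single bond. The alkene is thereby inserted between the nitrogen and the formyl carbon.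

The saddle point and the minima on both sides were optimised at B3LYP-D3(BJ)/def2-SVP in the gas phase; every other level enters as a single point on those structures. What does the passage through the ring cost, and what does each of the other levels make of it? A convention comes before the energies: unless something else is named, an energy here is an electronic energy at B3LYP-D3(BJ)/def2-SVP in the gas phase, and a barrier is counted from the separated molecules. For the step as optimised, the calculation finds a barrier of 52.2 kcal/mol in electronic energy above the separated molecules at B3LYP-D3(BJ)/def2-SVP in the gas phase. Next comes the level with the same basis set, which yields a barrier of 59.2 kcal/mol in electronic energy above the separated molecules at B3LYP/def2-SVP//B3LYP-D3(BJ)/def2-SVP in the gas phase. As for the shift, going from B3LYP-D3(BJ)/def2-SVP to B3LYP/def2-SVP//B3LYP-D3(BJ)/def2-SVP, in electronic energy in the gas phase, raises the barrier, counted from the separated molecules, by 7.0 kcal/mol. The remaining level returns a barrier of 56.8 kcal/mol in electronic energy above the separated molecules at M06-2X/def2-TZVP//B3LYP-D3(BJ)/def2-SVP in the gas phase. Here, going from B3LYP-D3(BJ)/def2-SVP to M06-2X/def2-TZVP//B3LYP-D3(BJ)/def2-SVP, in electronic energy in the gas phase, raises the barrier, counted from the separated molecules, by 4.5 kcal/mol.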